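`Fc1ccccc1C[S:5][O:6][CH2:8][C:9]#[CH:3]`

What actually sits on the reacting atoms? S5 bears a benzyl group with a fluorine on its ring, and S5 is joined to O6. O6 is joined to the methylene carbon C8, C8 is joined to C9, and C9 is tied to the terminal alkyne carbon C3 by a triple bond. C3 carries one hydrogen. The reaction as drawn is `Fc1ccccc1C[S:5][O:6][CH2:8][C:9]#[CH:3]>>Fc1ccccc1C[S@@:5]([CH:3]=[C:9]=[CH2:8])=[O:6]`.

As drawn, from left to right, this step is a [2,3]-sigmatropic rearrangement of a propargylic sulfenate to an allenyl sulfoxide.

Which bonds must change? C3-S5 forms and C8-O6 breaks. The chain S5, O6, C8, C9, C3 holds five atoms, so the new bond C3-S5 joins its two ends. C9-C8 rises to a double bond, O6-S5 rises to a double bond, and C3-C9 is drawn double on the right.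

From the structures one would expect a strong sulfur-oxygen double bond and a new carbon-sulfur bond to outweigh a weak sulfur-oxygen single bond. The forecaster reasoned that the allene would not offset this. The forecaster concluded that the step should be clearly exothermic and that the transition state should be early. The forecaster pictured the sulfur lone pair engaging C3 while C8-O6 would only be stretched. It expected C3-S5 to change before C8-O6. The forecaster reasoned that both bonds would still change in one passage with no intermediate. The forecaster assumed that such cyclic rearrangements would be facile; it judged the barrier from that.

Terms first: unless something else is named, an energy here is an electronic energy at B3LYP-D3(BJ)/def2-SVP in the gas phase, and a barrier is counted from the minimum at the reactant end of the path. The bond orders are of Wiberg's kind, in the IAO basis and the charges are IAO charges.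

How far apart do C3 and S5 stand, and how long is C8-O6? 2% into the stretch of the path in which the bonds change, the electronic energy at B3LYP-D3(BJ)/def2-SVP in the gas phase stands at 9.3 kcal/mol above the minimum at the reactant end of the path; C3-S5 is 2.90 Å long (bond order 0.04), C8-O6 is 1.48 Å long (0.88).

Where does the transition state lie? The transition state lies at 43% of the stretch of the path in which the bonds change.

And by the bond orders themselves? The blind forecast that the transition state would be early does not hold: the two forming and breaking bonds have made 47% of their change in bond order at the transition state, on average: by that measure (under 40% early, over 60% late) it is central; where it lies on the way, in per cent of the stretch, is another measure.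

How high is this transition state? Its computed height comes as a barrier of 22.8 kcal/mol in electronic energy above the minimum at the reactant end of the path at ωB97M-V/def2-TZVP//B3LYP-D3(BJ)/def2-SVP in the gas phase. Beside it stands a barrier of 20.0 kcal/mol in electronic energy above the minimum at the reactant end of the path at B3LYP-D3(BJ)/def2-SVP in the gas phase. The blind forecast of 16.0 kcal/mol for the barrier in electronic energy above the minimum at the reactant end of the path at B3LYP-D3(BJ)/def2-SVP in the gas phase came out 4.0 kcal/mol too low.

Do C3-S5 and C8-O6 change together or one after the other? At the transition state, C8-O6 and C3-S5 are about equally far along. C3-S5 reaches half of its change at 47% of the stretch of the path in which the bonds change, and C8-O6 reaches half of its change at 44% of that stretch. The blind forecast that C3-S5 would change before C8-O6 along the path stays open: the calculation does not settle it.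

In how many stages does the path run? The forecast that the path would run in one stage holds: the path runs in one stage.

And further on, how far apart are C3 and S5, and what is left of C8-O6? 74% into the stretch of the path in which the bonds change, the electronic energy at B3LYP-D3(BJ)/def2-SVP in the gas phase stands at 12.4 kcal/mol above the minimum at the reactant end of the path; C3-S5 is 1.98 Å long (bond order 0.70), C8-O6 is 2.33 Å long (0.14).

At 74% of that stretch the path is not yet at its end: the energy there lies 11.2 kcal/mol above the minimum at the product end of the path. The calculation gives a reaction energy in electronic energy between the minima at the two ends of the path at B3LYP-D3(BJ)/def2-SVP in the gas phase that comes to 1.2 kcal/mol. Oxidised sulfur needs a larger basis than def2-SVP. On the same geometries the more reliable ωB97M-V/def2-TZVP gives this step a reaction energy of -5.5 kcal/mol. In electronic energy the step is therefore downhill, not uphill.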